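`CCC[NH2+:8][BH3-:6].C[C:7](CF)=[O:5]>>CCC[NH:8][BH2:6].C[C@H:7](CF)[OH:5]`

`CCC[NH2+:8][BH3-:6].C[C:7](CC(F)F)=[O:5]>>CCC[NH:8][BH2:6].C[C@@H:7](CC(F)F)[OH:5]`

Read from left to right, both reactions drawn here are of one class: each is a transfer of two hydrogens from an amine borane to a carbonyl group.

One thing differs between the two structures: the fluoro member has a fluorine atom on the methylene carbon of the ketone, and the difluoromethyl member has a difluoromethyl group on that same methylene carbon. This methylene carbon is bonded to C7, the carbonyl carbon, which also bears a methyl group. The changed group stands one atom away from C7 and on no reacting atom itself. The other partner is the same in both members: an amine borane in which N8 carries a propyl group, H8 and a second hydrogen, and a formal positive charge. N8 is bonded to B6, which carries H6, two further hydrogens and a formal negative charge. In both members, H8-N8 and B6-H6 break, H8-O5 and H6-C7 form, and C7-O5 drops to a single bond. One product is the same neutral aminoborane in both members, with one hydrogen on N8 and two on B6. The other is a secondary alcohol: C7 holds the former H6 and O5, and O5 holds the former H8. Its methylene carbon still bears the fluorine atom in the fluoro member and the difluoromethyl group in the difluoromethyl member.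

Gaps of 1.0 kcal/mol or less are left uncalled; one set of geometries, from B3LYP-D3(BJ)/def2-SVP, serves both levels; all barriers here are electronic energies in the gas phase; either member's barrier starts from the separated molecules.

At M06-2X/def2-TZVP the barrier is 4.9 kcal/mol for the fluoro member and 3.1 kcal/mol for the difluoromethyl member; between the two lies a gap of 1.8 kcal/mol, the difluoromethyl member being the lower.

At ωB97M-V/def2-TZVP the calculation gives 6.6 kcal/mol for the fluoro member and 5.1 kcal/mol for the difluoromethyl member, a gap of 1.5 kcal/mol with the difluoromethyl member as the lower.

Between M06-2X/def2-TZVP and ωB97M-V/def2-TZVP the two barriers move by +1.7 kcal/mol (the fluoro member) and +2.0 kcal/mol (the difluoromethyl member): the gap (the difluoromethyl member's barrier less the fluoro member's) goes from -1.8 kcal/mol to -1.5 kcal/mol and so moves by 0.3 kcal/mol.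

With 85 pairs of 88 reactions of this class counted, the sizes of the moves have these medians: 1.9 kcal/mol for a barrier, 0.2 kcal/mol for a gap; for eight of ten gaps the move is 0.3 kcal/mol or less; of the 49 pairs whose gap is called at M06-2X/def2-TZVP, the order at ωB97M-V/def2-TZVP is the same in 48, the reverse in none and too close to call in 1; this pair is among those counted.

If a further pair of this class is in question, the gap at ωB97M-V/def2-TZVP is usually found within 0.3 kcal/mol of the gap at M06-2X/def2-TZVP; against a gap's 0.2 kcal/mol, a barrier's own median move is 1.9 kcal/mol: twice as much or more; these numbers are on the change of level alone, not on how true either level is.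

For this pair the gap's move is 0.3 kcal/mol: within the 0.3 kcal/mol that covers eight cases of ten; and the order stands: the lower barrier is the difluoromethyl member's at M06-2X/def2-TZVP and at ωB97M-V/def2-TZVP.

How often such an estimate holds was counted on some computed cases of the class; for further cases it may hold less often.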